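`FC(F)(F)[C:4]1=[C:3](C(F)(F)F)[C@@H:7]2O[C@H:5]1[CH:2]=[CH:6]2>>FC(F)(F)[C:4]#[C:3]C(F)(F)F.o1[cH:7][cH:6][cH:2][cH:5]1`

`FC(F)(F)[C:4]1=[C:3](C(F)(F)F)[C@@:7]2(c3ccoc3)O[C@@H:5]1[CH:2]=[CH:6]2>>FC(F)(F)[C:4]#[C:3]C(F)(F)F.c1cc(-[c:7]2o[cH:5][cH:2][cH:6]2)co1`

Read from left to right, both reactions drawn here are of one class: each is a retro-Diels-Alder loss of an alkyne from a 7-oxanorbornadiene to a furan.

One group separates the two structures: the hydrogen member has a hydrogen atom on C7, and the 3-furyl member has a 3-furyl group there, a furan ring tied to C7 through one of its ring carbons. The rest of the two reactants is drawn alike. Each is a six-membered carbon ring spanned by an oxygen bridge. That bridge joins C7 and C5, the two bridgehead carbons, and C5 has a hydrogen atom in both members. On one side of the carbon ring lies the C4-C3 double bond, with a trifluoromethyl group on each of its two carbons. On the other side lies the C6-C2 double bond, with a hydrogen atom on each carbon.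

In both reactions C7-C3 and C5-C4 break, and no bond forms between atoms that were apart. C4-C3 becomes a triple bond, C7-C6 rises to a double bond, C2-C5 rises to a double bond, and C6-C2 drops to a single bond. The changed group therefore stands directly on C7, an atom that loses a bond. The bonds inside the 3-furyl group are drawn alike on both sides.

Both members give the same alkyne, with a trifluoromethyl group at each end. The oxygen bridge stays and becomes part of a five-membered ring. From the hydrogen member comes furan itself; from the 3-furyl member comes a furan with the 3-furyl group on C7, next to the ring oxygen.

A barrier means, for both members, the height above the reactant at its lowest located minimum; the geometries come from the gas phase for both media; all barriers here are electronic energies from one level, B3LYP-D3(BJ)/def2-SVP; at 1.0 kcal/mol or less a gap counts as too close to call.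

The hydrogen member comes to a barrier of 32.3 kcal/mol in the gas phase, the 3-furyl member to one of 28.4 kcal/mol: the two lie 3.9 kcal/mol apart, and the 3-furyl member has the lower barrier.

In a conductor-like polarizable continuum model of acetonitrile one finds a barrier of 32.8 kcal/mol for the hydrogen member and of 28.4 kcal/mol for the 3-furyl member: the two lie 4.4 kcal/mol apart, and the 3-furyl member has the lower barrier.

The barriers move by +0.5 kcal/mol for the hydrogen member and by 0.0 kcal/mol for the 3-furyl member between the gas phase and the conductor-like model of acetonitrile; the gap between the two, counted as the 3-furyl member's barrier less the hydrogen member's, changes from -3.9 kcal/mol to -4.4 kcal/mol, by 0.5 kcal/mol.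

Across 202 counted pairs of 157 reactions in this class, barriers move by 0.2 kcal/mol in the median, gaps by 0.3 kcal/mol, each taken without its sign; in eight of ten pairs the gap moves by 0.5 kcal/mol at most; the order that is called in the gas phase, in 95 pairs, stands in the conductor-like model of acetonitrile in 90, is turned round in none and is too close to call in 5; this pair is among those counted.

When a further pair of the class is taken up, carry the gap over from the gas phase to the conductor-like model of acetonitrile unchanged and allow 0.5 kcal/mol, which covers eight cases of ten; a barrier by itself moves by 0.2 kcal/mol in the median, no further than a gap (0.3 kcal/mol); the 0.5 kcal/mol comes from the spread of the gaps' moves and says nothing of the error of the continuum model.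

The gap of this pair moves by 0.5 kcal/mol, which lies within the 0.5 kcal/mol that covers eight cases of ten; the order of the two holds, with the 3-furyl member the lower in the gas phase as in the conductor-like model of acetonitrile.

How often such an estimate holds was counted on some computed cases of the class; for further cases it may hold less often.

B3LYP-D3(BJ)/def2-SVP puts the gas-phase barriers too low: on the same geometries ωB97M-V/def2-TZVP gives 37.9 kcal/mol for the hydrogen member and 35.7 kcal/mol for the 3-furyl member.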